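Bonds to make and break, reading left to right in `[CH2:4]=[O+:7][O-:6].CC[OH:8]>>CC[O:8][CH2:4][O:7][OH:6]`: C4-O8 and O6-H8 form, O8-H8 breaks. As drawn, from left to right, this step is an addition of the O-H bond of a single water or alcohol molecule across a carbonyl oxide, computed in the gas phase. The left side holds two molecules. One is the carbonyl oxide `[CH2:4]=[O+:7][O-:6]`, a chain of three heavy atoms, C4, O7 and O6, with C4 a methylene end drawn doubly bonded to O7. O7 carries the formal positive charge and O6 the formal negative one. The other molecule is ethanol `CC[OH:8]`, with an ethyl group on O8 and H8 as its hydroxyl hydrogen. The right side holds one molecule, `CC[O:8][CH2:4][O:7][OH:6]`, with no formal charge on any atom. The new bond C4-O8 joins the two partners, and C4-O7 drops to a single bond. C4 is now a methylene bridge between O8 and O7. O8 is an ether oxygen, bonded to the ethyl group and to C4. The new bond O6-H8 makes O6 the hydroxyl end of a hydroperoxide group. Both reaction energies are differences between the separate, relaxed molecules of the two sides, product side less reactant side; the class is one in which two molecules become one; energies, geometries and harmonic frequencies alike come from B3LYP-D3(BJ)/def2-SVP, gas phase. The electronic reaction energy of this step, -55.0 kcal/mol, becomes -51.3 kcal/mol with zero-point energy: the correction amounts to +3.7 kcal/mol. The correction is a change in zero-point energy, the energy that every vibration keeps even at absolute zero: two molecules end as one, so free motion has turned into further vibrations, and the product side holds more zero-point energy. Taking every class together, over 22,029 computed steps in which two molecules become one, none larger than 28 non-hydrogen atoms, the corrections centre on a median of +4.5 kcal/mol, with four in five between +3.4 kcal/mol and +5.6 kcal/mol; so a step of no known class is estimated by its electronic reaction energy plus 4.5 kcal/mol, with 1.1 kcal/mol as the margin. That margin comes from the classes counted, most of them cycloadditions, and holds less often outside them. Counting this class alone, 95 steps give a median correction of +3.7 kcal/mol, four in five between +2.9 kcal/mol and +4.9 kcal/mol; this step lies inside that range. To estimate the reaction energy with zero-point energy of a further step of this class, add 3.7 kcal/mol to its electronic reaction energy and allow 1.2 kcal/mol, as far as that range reaches from the median; such a margin covers the correction alone and says nothing of how accurate either reaction energy is. On this step, by the count of molecules alone, -55.0 kcal/mol plus 4.5 kcal/mol gives -50.5 kcal/mol, 0.8 kcal/mol from the computed -51.3 kcal/mol: inside the count's margin of 1.1 kcal/mol. The class's rule on this step: -55.0 kcal/mol plus 3.7 kcal/mol gives -51.3 kcal/mol, which is the computed value to the tenth; the nearer estimate is the class's.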